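Question: for the step `C=[CH:3][NH:6]C.N/[N:5]=[CH:8]/N>>C=[CH:3][N:5](N)[CH:8](N)[NH:6]C`, how high is the barrier at each of three levels of theory, and how far does the number differ from level to level?

At the saddle point the reacting atoms C3, N6, C8 and N5 form a ring of four atoms, and every bond that changes lies in this ring. In the drawn reactants N6 is bonded to C3; in the drawn product it is bonded to C8, and N5 is bonded to C3. N6-C8 forms, C3-N5 forms and N6-C3 breaks. C8-N5 drops to a single bond. The methylene end stays on C3 through its double bond, the amino groups stay on N5 and C8, and N6 keeps its methyl group and its hydrogen.

The saddle point and the minima on both sides were optimised at B3LYP-D3(BJ)/def2-SVP, and M06-2X/def2-TZVP and ωB97M-V/def2-TZVP are single points on those geometries. Two things stay open. What does going to M06-2X/def2-TZVP from the geometry's own level do to the barrier? And what does going to ωB97M-V/def2-TZVP do?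

For the energies, energies are given in electronic energy at B3LYP-D3(BJ)/def2-SVP in the gas phase, unless something else is named, and a barrier is counted from the separated molecules. In the calculation, set against B3LYP-D3(BJ)/def2-SVP, M06-2X/def2-TZVP//B3LYP-D3(BJ)/def2-SVP moves the barrier, counted from the separated molecules, by 0.2 kcal/mol, which counts as about the same, both in electronic energy in the gas phase. For the second single-point level, set against B3LYP-D3(BJ)/def2-SVP, ωB97M-V/def2-TZVP//B3LYP-D3(BJ)/def2-SVP moves the barrier, counted from the separated molecules, by 0.9 kcal/mol, which counts as about the same, both in electronic energy in the gas phase.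

Turning to the barriers themselves, the calculation finds that the barrier in electronic energy above the separated molecules in the gas phase, always with the saddle point and the minima on both sides as optimised at B3LYP-D3(BJ)/def2-SVP, comes to 61.5 kcal/mol at B3LYP-D3(BJ)/def2-SVP, 61.2 kcal/mol at M06-2X/def2-TZVP and 60.5 kcal/mol at ωB97M-V/def2-TZVP.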